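Start with what is drawn. The anion `[F-:6]` meets the cation `C[CH2:8][N+:7](C)(C)C`, and the products are `C[CH2:8][F:6]` and `C[N:7](C)C`. C8 is a methylene carbon. It carries one methyl group and two hydrogens, and it is bonded to N7. N7 is a quaternary nitrogen with a formal positive charge and three methyl groups of its own. F6 is a bare anion with nothing attached. F6-C8 forms, and C8-N7 breaks. An anion and a cation go in, two neutral molecules come out. For naming, partner A is `[F-:6]`, which bears F6, and partner B is `C[CH2:8][N+:7](C)(C)C`, which bears N7 and C8.

What would one expect from these structures alone? A forecaster who saw no number pictured a substitution from the back side of the primary carbon. It reasoned that the polar medium would stabilise the pair of ions at the start, so the climb should cost something. The forecaster judged the fluoride to be a poor nucleophile once the medium has hold of it. The forecaster thought the ammonium group a decent leaving group, though it reasoned that the bond to nitrogen is strong. In the forecaster's view the methyl group on the reacting carbon would get in the way only slightly. For the geometry, the forecaster expected the new bond to be still long and the old bond to be clearly stretched. It argued that the nitrogen lone pair would relax only after much stretching, so the breaking bond was guessed to be marginally ahead of the forming one.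

Now the saddle point itself. The optimised structure has F6-C8 at 1.92 Å and C8-N7 at 2.14 Å at the transition state, with an angle F6-C8-N7 of 163° at the transition state. For reference, the path starts with C8-N7 at 1.52 Å at the reactant end of the path and ends with F6-C8 at 1.42 Å at the product end of the path. On the fluorine side, the blind forecast of 2.00 Å for F6-C8 at the transition state came out 0.08 Å too long, which counts as a hit. The forecast of 2.05 Å for C8-N7 came out 0.09 Å too short, which counts as a hit.

How far has each bond come? A word on definitions is needed here: the charges are IAO charges and the bond orders are of Wiberg's kind, in the IAO basis, at B3LYP-D3(BJ)/ma-def2-SVP (with p functions on hydrogen). By that count, F6-C8 has made 42% of its change in bond order at the transition state, and C8-N7 has made 60% of its change in bond order. Regarding which of the two has moved further, the blind forecast that C8-N7 would be further along than F6-C8 at the transition state has the numbers leaning in its favour: they put C8-N7 ahead, though not by enough on every measure for a firm call. As for where the structure lies between the two ends, the saddle point is central, and the path has a single stage.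

Which partner hands over electrons? In the calculation partner A has given up 0.27 e of charge at the transition state.

What does it cost to bend each partner into shape? Energies need a convention: the level is ωB97M-V/def2-TZVP//B3LYP-D3(BJ)/ma-def2-SVP (with p functions on hydrogen) in a conductor-like polarizable continuum model of acetonitrile and the energies are given in electronic energy, unless something else is named; a barrier is counted from the complex of the two partners; the geometries were optimised in that medium too. In the split of the climb, the 0.0 kcal/mol of electronic energy to distort partner A, the 39.0 kcal/mol of electronic energy to distort partner B and the electronic interaction energy of -12.9 kcal/mol between them add up to the barrier of 26.1 kcal/mol in electronic energy above the separated molecules at B3LYP-D3(BJ)/ma-def2-SVP (with p functions on hydrogen) in a conductor-like polarizable continuum model of acetonitrile.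

How high is the climb from the ion pair? The calculation finds a 31.6 kcal/mol barrier in electronic energy above the complex of the two partners at ωB97M-V/def2-TZVP//B3LYP-D3(BJ)/ma-def2-SVP (with p functions on hydrogen) in a conductor-like polarizable continuum model of acetonitrile. The step ends with a reaction energy of 4.5 kcal/mol in electronic energy between the minima at the two ends of the path at ωB97M-V/def2-TZVP//B3LYP-D3(BJ)/ma-def2-SVP (with p functions on hydrogen) in a conductor-like polarizable continuum model of acetonitrile. About the height, the blind forecast of 22.0 kcal/mol for the barrier in electronic energy above the complex of the two partners at ωB97M-V/def2-TZVP//B3LYP-D3(BJ)/ma-def2-SVP (with p functions on hydrogen) in a conductor-like polarizable continuum model of acetonitrile came out 9.6 kcal/mol too low.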